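`CC[S@:5](=O)COC(C)=O.C[C:4](=[O:3])[O:2][OH:7]`

Sulfur S5 of `CC[S@:5](=O)COC(C)=O` bears an ethyl group, an oxo oxygen and a methylene group, and that methylene group carries the oxygen of an acetate ester. The partner `C[C:4](=[O:3])[O:2][OH:7]` is peracetic acid: its O7 bears H7 and is bonded to O2, and O2 is bonded to the carbonyl carbon C4, which also bears a methyl group and the carbonyl oxygen O3. The step as drawn is `CC[S@:5](=O)COC(C)=O.C[C:4](=[O:3])[O:2][OH:7]>>CC[S@:5](=O)(COC(C)=O)=[O:7].C[C:4]([OH:3])=[O:2]`. As drawn, from left to right, this step is an oxidation of a sulfoxide to a sulfone by a peracid. The barrier is computed for the neutral sulfoxide and the neutral peracid in the gas phase, so it gives no rate, and this step alone does not show how a sulfoxide compares with its sulfide. The S5-O7 bond forms and the O7-O2 bond breaks, which hands O7 from the peracid to sulfur. The O7-H7 bond breaks as well, and H7 passes to the carbonyl oxygen, where the H7-O3 bond forms. At the acid carbon, C4-O3 drops to a single bond and O2-C4 rises to a double bond. S5 now bears a second oxo oxygen, O7, and C4 now bears O2 as its carbonyl oxygen and O3 as a hydroxyl oxygen, in acetic acid. Barriers from the separated molecules, in electronic energy, in the gas phase, on geometries optimised at B3LYP-D3(BJ)/def2-SVP. At B3LYP/def2-SVP this step's barrier is 8.8 kcal/mol, at B3LYP-D3(BJ)/def2-SVP 3.8 kcal/mol: a move by -5.0 kcal/mol. Among the 44 steps of its class computed alike the median move is -4.5 kcal/mol; between -5.2 kcal/mol and -3.3 kcal/mol lie eight of ten: this step lies inside that span. Add the class's median to a barrier at B3LYP/def2-SVP: in eight of ten or more of these steps the sum lay within 1.2 kcal/mol of the barrier at B3LYP-D3(BJ)/def2-SVP; on a next step of the class allow for as much. If nothing is added, this step's barrier at B3LYP/def2-SVP is 5.0 kcal/mol off the one at B3LYP-D3(BJ)/def2-SVP; the class's median added gives a sum of 4.3 kcal/mol, 0.5 kcal/mol away: within the allowance. This step belongs to the 44 steps counted.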